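The forecaster thought first that neither of the two molecules on the page was activated. The step as drawn is `CC(C)[N:8]=[N+:5]=[N-:3].COC[C:2]#[CH:4]>>COC[c:2]1[n:3][n:5][n:8](C(C)C)[cH:4]1`. As drawn, from left to right, this step is a 1,3-dipolar cycloaddition of an azide to an alkyne. Partner A is `CC(C)[N:8]=[N+:5]=[N-:3]`, which bears N3, N5 and N8, and partner B is `[CH:4]#[C:2]COC`, which bears C2 and C4. In partner A the chain runs from N8, which carries the isopropyl group, through N5, with its formal positive charge, to N3, with its formal negative charge. In partner B the methoxymethyl group stands on C2, and C4 is the terminal carbon with its hydrogen. Two bonds form, N8-C4 and N3-C2. The product is a ring of five atoms, C2, N3, N5, N8 and C4, in which C4 stands between the two substituted atoms.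

The forecaster judged that the methoxymethyl group would do little for the alkyne and the plain alkyl group little for the azide. The forecaster reasoned that the alkyne would have to bend and the azide would have to lose its linearity before either new bond gained much strength. It thought that neither the frontier orbitals nor any electrostatic bias would lower that cost much. The forecaster inferred its figure for the barrier from that cost. The forecaster mistook N3 for the more nucleophilic end of the azide, which is in fact the substituted nitrogen N8, and reasoned that C2 should feel the polarizing substituent. It expected N3-C2 to be slightly more advanced and therefore shorter. It expected N8-C4 to be somewhat longer because of the isopropyl group on N8 and the less polarized terminal carbon C4. The forecaster reasoned that a strongly exothermic step should put the transition state on the reactant side of the midpoint. It judged that the distortion of both partners should keep that point from being truly early. The forecaster concluded that the transition state would be central.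

Now to the calculation. The setting, unless another is named: electronic energy, ωB97M-V/def2-TZVP//B3LYP-D3(BJ)/def2-SVP, the gas phase, with a barrier measured from the separated molecules. How far apart do the two sides of the step lie? Between them stands a -76.3 kcal/mol reaction energy between the separate, relaxed molecules of the two sides, in electronic energy at ωB97M-V/def2-TZVP//B3LYP-D3(BJ)/def2-SVP in the gas phase.

What does it take to bring the two molecules to the saddle point? Split by partner, the electronic distortion energy of partner B at B3LYP-D3(BJ)/def2-SVP in the gas phase, 7.1 kcal/mol, is smaller than that of partner A, 17.8 kcal/mol. The 17.8 kcal/mol of electronic energy to distort partner A, the 7.1 kcal/mol of electronic energy to distort partner B and the electronic interaction energy of -12.4 kcal/mol between them add up to the barrier of 12.5 kcal/mol in electronic energy above the separated molecules at B3LYP-D3(BJ)/def2-SVP in the gas phase.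

Two continuum media offer a view of the same climb. At B3LYP-D3(BJ)/def2-SVP, in electronic energy, a conductor-like polarizable continuum model of acetonitrile in place of the gas phase raises the barrier, counted from the separated molecules, by 1.7 kcal/mol. Next to it, at B3LYP-D3(BJ)/def2-SVP, in electronic energy, a conductor-like polarizable continuum model of toluene in place of the gas phase moves the barrier, counted from the separated molecules, by 1.0 kcal/mol: the two values count as about the same.

How high is the climb across the levels of theory? Here the barrier in electronic energy above the separated molecules in the gas phase, always with the saddle point and the minima on both sides as optimised at B3LYP-D3(BJ)/def2-SVP, comes to 12.5 kcal/mol at B3LYP-D3(BJ)/def2-SVP, 17.1 kcal/mol at B3LYP/6-31G(d), 18.2 kcal/mol at ωB97X-D/6-311+G(d,p), 20.3 kcal/mol at ωB97X-D/def2-TZVP and 18.2 kcal/mol at ωB97M-V/def2-TZVP. The blind forecast of 25.0 kcal/mol for the barrier in electronic energy above the separated molecules at ωB97M-V/def2-TZVP//B3LYP-D3(BJ)/def2-SVP in the gas phase proved 6.8 kcal/mol too high.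

What do the two new contacts look like at the saddle point? The optimised structure has an N8-C4 distance of 2.16 Å at the transition state. The forecast of 2.25 Å for N8-C4 proved 0.09 Å too long, which counts as a hit. The opposite end of the ring has an N3-C2 distance of 2.22 Å. The forecast of 2.15 Å for N3-C2 proved 0.07 Å too short, which counts as a hit. The guess that N3-C2 would be shorter than N8-C4, however, does not hold. In the finished ring the calculation has an N8-C4 distance of 1.36 Å at the product end of the path and an N3-C2 distance of 1.36 Å.

How far have the bonds come? By bond order is meant the Wiberg bond order in the IAO basis, by charge the IAO charge, at B3LYP-D3(BJ)/def2-SVP. The saddle point carries an N8-C4 bond order of 0.29 at the transition state and an N3-C2 bond order of 0.28. Within the two partners it carries an N8-N5 bond order of 1.47, an N5-N3 bond order of 2.12 and a C4-C2 bond order of 2.54. The path runs in one stage, and along the path N8-C4 and N3-C2 change together. The structure has a synchronicity of 0.95 at the transition state. N8-C4 stands at 23% of its change in bond order at the transition state, and N3-C2 stands at 20% of its change in bond order. The two forming bonds have made 22% of their change in bond order on average. The blind forecast that the transition state would be central does not hold: the saddle point is early.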